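Let us start at the board with what sits on the atoms that react. In `CC(C)/[CH:8]=[S+:5]/[O-:9]` a chain of three atoms runs from C8 through S5 to O9. C8 bears one hydrogen and an isopropyl group, S5 carries the formal positive charge and O9 the formal negative one. In `[CH2:6]=[C:1](C)C1CC1` the double bond joins C1 to C6. C1 bears a methyl group and a cyclopropyl group, and C6 is a bare methylene end.

The two ends of the chain have to reach the two ends of the double bond. Two new bonds form in every case, closing a ring of five atoms, and C8-S5 and C1-C6 each drop to a single bond. That leaves us a fork of orientation. One way, C8-C1 and O9-C6 form, with the substituted carbon C1 at carbon. We write it as `CC(C)/[CH:8]=[S+:5]/[O-:9].C[C:1](C1CC1)=[CH2:6]>>CC(C)[C@@H:8]1[S:5][O:9][CH2:6][C@@:1]1(C)C1CC1`. The other way, C8-C6 and O9-C1 form, with C1 at oxygen. We write that one as `CC(C)/[CH:8]=[S+:5]/[O-:9].C[C:1](C1CC1)=[CH2:6]>>CC(C)[C@H:8]1[S:5][O:9][C@:1](C)(C2CC2)[CH2:6]1`. Each orientation comes in an endo and an exo form, and the two product rings differ in their configuration at C8. We therefore have four paths to keep apart: the endo substituted carbon at carbon path, the exo substituted carbon at carbon path, the endo substituted carbon at oxygen path and the exo substituted carbon at oxygen path.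

What would one expect from the drawings alone? The forecaster reasoned that the bond to oxygen would lag behind the bond to carbon. It reasoned that partial positive charge would then build on the alkene carbon bonding to oxygen. The forecaster thought that the cyclopropyl and methyl groups should help carry that charge on C1. The forecaster argued that C1 at oxygen would also send the unsubstituted C6 to C8 with its isopropyl group. With C1 at C8, a quaternary centre would form next to that isopropyl-bearing carbon, and the positive charge would fall on the bare methylene. The forecaster expected that both paths with the substituted carbon at oxygen would lie below both paths with it at carbon. Within each pair the forecaster expected that the exo path would lie below the endo path, because exo should keep the isopropyl group and the cyclopropyl group apart.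

For the energies, barriers are counted from the separated molecules; unless something else is named they are given in electronic energy, in the gas phase, at ωB97M-V/def2-TZVP//B3LYP-D3(BJ)/def2-SVP. Now the four barriers. The blind forecast that the barriers would rise in the order the exo substituted carbon at oxygen path, the endo substituted carbon at oxygen path, the exo substituted carbon at carbon path and the endo substituted carbon at carbon path holds as far as the calculation tells them apart: in rising order of the barrier in electronic energy above the separated molecules at ωB97M-V/def2-TZVP//B3LYP-D3(BJ)/def2-SVP in the gas phase: the exo substituted carbon at oxygen path, 16.3 kcal/mol, and the endo substituted carbon at oxygen path, 16.5 kcal/mol, about the same; the exo substituted carbon at carbon path, 23.3 kcal/mol, and the endo substituted carbon at carbon path, 23.5 kcal/mol, about the same.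

Take the pair with C1 at oxygen. The barrier in electronic energy above the separated molecules at ωB97M-V/def2-TZVP//B3LYP-D3(BJ)/def2-SVP in the gas phase of the exo substituted carbon at oxygen path and that of the endo substituted carbon at oxygen path lie 0.2 kcal/mol apart, which counts as about the same. The exo substituted carbon at oxygen path and the endo substituted carbon at oxygen path lie too close to name a winner. Between the two exo paths, the barrier in electronic energy above the separated molecules at ωB97M-V/def2-TZVP//B3LYP-D3(BJ)/def2-SVP in the gas phase of the exo substituted carbon at carbon path lies 7.0 kcal/mol above that of the exo substituted carbon at oxygen path. Over all four paths we have a range of 7.2 kcal/mol between the lowest and the highest value of the barrier in electronic energy above the separated molecules at ωB97M-V/def2-TZVP//B3LYP-D3(BJ)/def2-SVP in the gas phase in the series.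

What do the four transition states look like in their bonds? The bond orders are of Wiberg's kind, in the IAO basis, at B3LYP-D3(BJ)/def2-SVP. We start with what the paths share. The transition state is early in all four paths.

We now follow the new bonds path by path, beginning with C1 at carbon. C8-C1 has made 38% of its change in bond order at the transition state of the endo substituted carbon at carbon path, and O9-C6 has made 38% of its change in bond order. At the transition state of the endo substituted carbon at carbon path, O9-C6 and C8-C1 are about equally far along. Its exo partner forms the same two bonds. C8-C1 has made 38% of its change in bond order at the transition state of the exo substituted carbon at carbon path, and O9-C6 has made 38% of its change in bond order. At the transition state of the exo substituted carbon at carbon path, O9-C6 and C8-C1 are about equally far along.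

Turning to C1 at oxygen, the new bonds are C8-C6 and O9-C1. C8-C6 has made 40% of its change in bond order at the transition state of the endo substituted carbon at oxygen path, and O9-C1 has made 23% of its change in bond order. At the transition state of the endo substituted carbon at oxygen path, O9-C1 is less advanced than C8-C6. On the exo side, C8-C6 has made 41% of its change in bond order at the transition state of the exo substituted carbon at oxygen path, and O9-C1 has made 24% of its change in bond order.

How evenly do the two bonds share the work on each path? In rising order of the synchronicity at the transition state: the endo substituted carbon at oxygen path, 0.73, and the exo substituted carbon at oxygen path, 0.75, about the same; the exo substituted carbon at carbon path, 0.99, and the endo substituted carbon at carbon path, 1.00, about the same.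

Now we write one share per path on the board. On average the two forming bonds stand at 31% of their change in bond order at the transition state of the endo substituted carbon at oxygen path, and on average the two forming bonds stand at 32% of their change in bond order at the transition state of the exo substituted carbon at oxygen path. With C1 at carbon, on average the two forming bonds stand at 38% of their change in bond order at the transition state of the endo substituted carbon at carbon path, and on average the two forming bonds stand at 38% of their change in bond order at the transition state of the exo substituted carbon at carbon path.

Does the mean share of the change in bond order go along with the barrier here?

Among the four paths, in every pair that differs in both, the lower barrier in electronic energy above the separated molecules at ωB97M-V/def2-TZVP//B3LYP-D3(BJ)/def2-SVP in the gas phase goes with the smaller mean share of their change in bond order that the two forming bonds have made at the transition state.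

Now the reaction energies. In rising order of the reaction energy in electronic energy between the separate, relaxed molecules of the two sides at ωB97M-V/def2-TZVP//B3LYP-D3(BJ)/def2-SVP in the gas phase: the exo substituted carbon at oxygen path, -39.0 kcal/mol, and the endo substituted carbon at oxygen path, -38.6 kcal/mol, about the same; the endo substituted carbon at carbon path, -32.1 kcal/mol, and the exo substituted carbon at carbon path, -31.7 kcal/mol, about the same.

Does the reaction energy go along with the barrier here?

Among the four paths, in every pair that differs in both, the lower barrier in electronic energy above the separated molecules at ωB97M-V/def2-TZVP//B3LYP-D3(BJ)/def2-SVP in the gas phase goes with the lower reaction energy between the separate, relaxed molecules of the two sides.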